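Both paths start from the same two molecules: `FC(F)(F)/[CH:5]=[CH:4]/[CH:9]=[O:3]` and `C1CC[C:7](=[CH2:1])C1`. The aldehyde carries the trifluoromethyl group on C5, and its chain runs C5, C4, C9, O3, with C5 and O3 as the two ends. The other molecule has a five-membered ring with a double bond running from the ring carbon C7 out to the methylene end C1. Both ends of the chain bond to the two carbons of that double bond, and what differs between the paths is the pairing.

One path, the substituted carbon away from oxygen path, is drawn `FC(F)(F)/[CH:5]=[CH:4]/[CH:9]=[O:3].C1CC[C:7](=[CH2:1])C1>>FC(F)(F)[C@H:5]1[CH:4]=[CH:9][O:3][CH2:1][C:7]12CCCC2`. Here C5-C7 forms and O3-C1 forms: C5 and C7 become neighbours, and C1 ends up as a methylene on the ring oxygen. The rival, the substituted carbon beside ring oxygen path, is drawn `FC(F)(F)/[CH:5]=[CH:4]/[CH:9]=[O:3].C1CC[C:7](=[CH2:1])C1>>FC(F)(F)[C@@H:5]1[CH:4]=[CH:9][O:3][C:7]2(CCCC2)[CH2:1]1`. Here C5-C1 forms and O3-C7 forms: the ring oxygen now sits on C7, and the methylene C1 stands next to C5. Common to both drawings: C4-C9 rises to a double bond, C5-C4 drops to a single bond, C9-O3 drops to a single bond, and the old double bond C1-C7 drops to a single bond. Each product is a spiro compound: a new six-membered ring with one oxygen in it shares one carbon with the five-membered ring.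

A definition for these notes: bond orders are Wiberg bond orders in the IAO basis, at B3LYP-D3(BJ)/def2-SVP. Open questions for later me. How far have the new bonds come at each transition state, and do the two bonds of a path keep pace? How high is each barrier? Which pairing comes with the lower barrier, and how do the two products compare in reaction energy?

Start with the path that makes C5-C7 and O3-C1. C5-C7 has covered 41% of the way to its product bond order at the transition state of the substituted carbon away from oxygen path, and O3-C1 has covered 39% of the way to its product bond order.

Now the rival, with its new bonds C5-C1 and O3-C7. C5-C1 has covered 50% of the way to its product bond order at the transition state of the substituted carbon beside ring oxygen path, and O3-C7 has covered 19% of the way to its product bond order. Which of these two bonds has moved on further? At the transition state of the substituted carbon beside ring oxygen path, O3-C7 is less advanced than C5-C1.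

Next, the heights of the two barriers. Unless something else is named, barriers are counted from the separated molecules and given in electronic energy, in the gas phase, at ωB97M-V/def2-TZVP//B3LYP-D3(BJ)/def2-SVP. Setting the two paths side by side, going from the substituted carbon beside ring oxygen path to the substituted carbon away from oxygen path raises the barrier in electronic energy above the separated molecules at ωB97M-V/def2-TZVP//B3LYP-D3(BJ)/def2-SVP in the gas phase by 13.7 kcal/mol, from 17.1 kcal/mol to 30.8 kcal/mol. The verdict for the two pairings: the substituted carbon beside ring oxygen path is favoured over the substituted carbon away from oxygen path, of the paths computed.

What sets the two transition states apart? How much bond making has gone on at each? The mean share of their change in bond order that the two forming bonds have made at the transition state of the substituted carbon away from oxygen path, 40%, is larger than that at the transition state of the substituted carbon beside ring oxygen path, 34%. How even is the making of the two bonds on each path? The synchronicity at the transition state of the substituted carbon beside ring oxygen path, 0.55, is smaller than that at the transition state of the substituted carbon away from oxygen path, 0.97. Where does each transition state stand along its path? The transition state of the substituted carbon beside ring oxygen path is early, and the transition state of the substituted carbon away from oxygen path is central.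

And the two spiro products from the drawings? The reaction energy in electronic energy between the separate, relaxed molecules of the two sides at ωB97M-V/def2-TZVP//B3LYP-D3(BJ)/def2-SVP in the gas phase on the substituted carbon away from oxygen path, -33.6 kcal/mol, is higher than that on the substituted carbon beside ring oxygen path, -39.7 kcal/mol.

Another pair of barriers goes in here, for reading beside the gap above. The barrier in electronic energy above the separated molecules at B3LYP-D3(BJ)/def2-SVP in the gas phase on the substituted carbon away from oxygen path, 21.3 kcal/mol, is higher than that on the substituted carbon beside ring oxygen path, 8.7 kcal/mol.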